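What happens in this step, bond by bond, and what can its barrier tell me about a further step of the same class?

Let us take it slowly and begin with the groups on and next to the reacting atoms, reading them from the drawing: `C[N+:7]([C-:6](c1ccc(C(F)(F)F)cc1)[CH:4]=[CH2:3])=[CH2:5]>>C[N:7]1[C:6](c2ccc(C(F)(F)F)cc2)=[CH:4][CH2:3][CH2:5]1`.

As drawn, from left to right, this step is a 1,5-electrocyclisation of a C-vinyl azomethine ylide.

Go through the reactant atom by atom. N7 carries a formal positive charge and three substituents: a methyl group, the methylene carbon C5 through a double bond, and C6 through a single bond. C6 carries the formal negative charge. Beside N7, it holds two carbon groups: a phenyl ring with a trifluoromethyl group para to C6, and a vinyl group made of C4 and C3. C4 bears one hydrogen. C3 is a methylene end with two hydrogens, and C5 also has two.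

Now read the chain C5, N7, C6, C4, C3 from end to end. Its two methylene ends are the atoms that join. C5-C3 is the new bond, and it closes a five-membered ring. N7-C5 drops to a single bond. C4-C3 also drops to a single bond. C6-C4 rises to a double bond, which lies inside the ring of the product. One end of that double bond, C6, bears the aryl group and N7; the other end, C4, bears a hydrogen. The product carries no formal charges: the positive charge on N7 and the negative charge on C6 are both absent from its drawing.

Barriers are told in electronic energy, at B3LYP-D3(BJ)/def2-SVP; the structures are the gas-phase ones throughout, and a solvent model is laid on them in single-point calculations; every barrier is taken from the reactant at its lowest located minimum.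

For this step a barrier of 11.1 kcal/mol in a conductor-like polarizable continuum model of acetonitrile stands beside one of 10.6 kcal/mol in the SMD (solvation model based on density) continuum model of acetonitrile: the change of model shifts the barrier by -0.5 kcal/mol.

With 169 steps of this class counted, eight of ten shifts lie from -0.6 kcal/mol to -0.3 kcal/mol, around a median of -0.5 kcal/mol; this step is one of the counted; it lies within that span.

Turning to a further step of this class, the barrier in the conductor-like model of acetonitrile less 0.5 kcal/mol serves as the estimate of the one in the SMD model of acetonitrile, the margin being 0.2 kcal/mol, the farthest that the span runs from its median; the margin speaks of the shift alone and leaves open whether either model is right.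

For the step at hand, 11.1 kcal/mol less 0.5 kcal/mol gives 10.6 kcal/mol, the very value computed in the SMD model of acetonitrile, to the tenth; without the 0.5 kcal/mol of the rule the gap is 0.5 kcal/mol.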